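`Br[c:3]1[cH:7][cH:4]o[cH:9]1.CC1(C)CC(C)(C)[C:8]1=[S:6]>>CC1(C)CC(C)(C)[C:8]12[C@H:4]1O[C@H:9]([C:3](Br)=[CH:7]1)[S:6]2`

`N#C[c:3]1[cH:7][cH:4]o[cH:9]1.CC1(C)CC(C)(C)[C:8]1=[S:6]>>CC1(C)CC(C)(C)[C:8]12[C@H:4]1O[C@H:9]([C:3](C#N)=[CH:7]1)[S:6]2`

Taken from left to right as drawn, each of the two reactions is a hetero-Diels-Alder reaction of a diene with a thiocarbonyl compound.

The one change between the two reactions: the bromo member carries a bromine atom on C3, the cyano member a cyano group on C3. Left-hand side of each: two separate molecules. One is a furan with that group on C3; going round its ring from the oxygen, the atoms are C4, C7, C3 and C9. The other is a thione, the same for both members: a four-membered ring with a carbon-sulfur double bond from C8 to S6, and two methyl groups on each of the two ring carbons next to C8. Right-hand side of each: one molecule. It has two bonds that the left-hand side lacks: C4-C8 forms and C9-S6 forms. None of the drawn connections is gone outright; what is lost is double-bond character. C8-S6 drops to a single bond, C4-C7 drops to a single bond, C3-C9 drops to a single bond, and C7-C3 rises to a double bond. The product holds a new six-membered ring with the oxygen as a bridge across it, and the four-membered ring shares one atom with that new ring. Now the changed group. On the left it stands on C3, an inner carbon of the diene, directly bonded to C9 and two bonds from C4. C3 takes no new bond itself. On the right the group is on C3 again, now a double-bond carbon, next to C9, which carries the new bond to S6.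

The level B3LYP-D3(BJ)/def2-SVP and electronic energy are common to the four reaction energies; which member has the lower, that is the more negative, reaction energy is said only for differences above 1.0 kcal/mol; reactants and products keep their gas-phase structures, and the solvent model is applied to these in a single-point calculation; a reaction energy is, for both members, the difference between the separate, relaxed molecules of the two sides, left-hand side subtracted from right-hand side.

The bromo member has a reaction energy of -5.8 kcal/mol in the gas phase, the cyano member one of -3.5 kcal/mol; the two differ by 2.3 kcal/mol, with the bromo member the lower.

The bromo member's reaction energy in a conductor-like polarizable continuum model of toluene amounts to -5.4 kcal/mol, the cyano member's to -3.0 kcal/mol: a difference of 2.4 kcal/mol, and the bromo member lies lower.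

On paper, the cyano member's reaction forwards and the bromo member's backwards add up to an exchange, whose energy is the cyano member's reaction energy less the bromo member's.

The bromo member's reaction energy shifts by +0.4 kcal/mol between the gas phase and the conductor-like model of toluene; the cyano member's shifts by +0.5 kcal/mol; with its sign, the difference is +2.3 kcal/mol before and +2.4 kcal/mol after the change, 0.1 kcal/mol apart.

Within the class (32 counted pairs from 54 reactions), a pair's difference changes by a median of 0.1 kcal/mol, against 0.8 kcal/mol for a reaction energy alone, both as sizes; in eight pairs out of ten the change is 0.3 kcal/mol or less; 26 pairs can be ranked in the gas phase, and in the conductor-like model of toluene the ranking is unchanged in 26, reversed in none and lost, as too close, in none; the pairs counted for the class include this pair.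

For a pair of the class that was not counted, take the difference as it stands in the gas phase and use that value in the conductor-like model of toluene: eight pairs out of ten stay within 0.3 kcal/mol; the ranking is kept in 26 of 26 ranked pairs; for a single reaction energy the median shift is 0.8 kcal/mol: at least twice a difference's 0.1 kcal/mol; the accuracy of the continuum model is not what these counts test.

The rule, applied to this pair, misses by 0.1 kcal/mol, within the 0.3 kcal/mol allowed; the bromo member stays the lower member, in the gas phase and in the conductor-like model of toluene.

How often such an estimate holds was counted on some computed cases of the class; for further cases it may hold less often.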